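`C[Se@:6](=[O:5])[CH2:8][CH:7]1CCCC1`

Five atoms make up the ring of reacting atoms at the saddle point of this step: H7, O5, Se6, C8 and C7. The labels of O5, Se6, C8 and C7 stand in the reaction as drawn, where H7 is the hydrogen that starts on C7: `C[Se@:6](=[O:5])[CH2:8][CH:7]1CCCC1>>C[Se:6][OH:5].C1CC[C:7](=[CH2:8])C1`. The step drawn here, read from left to right, is a selenoxide syn elimination.

The left side holds one molecule, `C[Se@:6](=[O:5])[CH2:8][CH:7]1CCCC1`, and the right side holds two, `C[Se:6][OH:5]` and `[CH2:8]=[C:7]1CCCC1`. In the reactant, Se6 is drawn as a stereocentre and bears a methyl group, the methylene carbon C8 and O5, to which it has a double bond. O5 is bonded to Se6 alone and bears no hydrogen. C8 carries two hydrogens and links Se6 to C7. C7 belongs to a saturated carbocycle of five carbons, the other four being unlabelled methylene carbons. Besides its two ring neighbours and C8, C7 bears one hydrogen, H7. The carbocycle has no further substituent.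

Between the named atoms, five bonds change in the same step. Two bonds break: H7-C7 and C8-Se6. One bond forms: H7-O5. C7-C8 rises to a double bond, and Se6-O5 drops to a single bond. The bonds of the methyl group on Se6 stand outside this list, as do the bonds among the ring carbons, and the carbocycle keeps its five carbons.

The right side has two new features. In the selenium product, O5 now bears the former H7 and Se6 bears the methyl group and O5, giving a hydroxyl group on selenium. In the hydrocarbon, C7 bears no hydrogen and holds an exocyclic double bond to C8, now a methylene end.

Both barriers count from the reactant at its lowest located minimum, at B3LYP-D3(BJ)/def2-SVP, with geometries and harmonic frequencies of that level, as an ideal gas at 298.15 K and 1 atm; in this class one molecule passes through the saddle point. From electronic to Gibbs free energy a barrier adds three changes: zero-point energy, thermal enthalpy, and entropy times minus the temperature. The barrier goes from 18.8 kcal/mol in electronic energy to 15.5 kcal/mol in free energy: by -3.3 kcal/mol. Over 69 counted reactions of the class: a median of -3.6 kcal/mol, -4.3 kcal/mol to -3.0 kcal/mol for four in five; here it lies inside that range. Taking 3.6 kcal/mol off the electronic barrier of each of these reactions gave the one in free energy to within 0.7 kcal/mol in at least four cases in five: the margin to keep. What the median correction gives here, 15.2 kcal/mol, misses the computed 15.5 kcal/mol by 0.3 kcal/mol: inside the margin. On the same geometries the more reliable ωB97M-V/def2-TZVP gives this step an electronic barrier of 26.6 kcal/mol.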